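Two bonds have to be made in `C/[N+:7]([O-:8])=[CH:9]/c1cccs1.FC[C:1]#[CH:3]>>C[N:7]1[O:8][CH:3]=[C:1](CF)[C@H:9]1c1cccs1`: the new bond C9-C1 and the new bond O8-C3. No drawn bond breaks outright: C9-N7 drops to a single bond, and C1-C3, triple on the left, stands as a double bond on the right. Going round the drawn product, N7, O8, C3, C1 and C9 make a ring of five atoms. N7 keeps its methyl group, C9 keeps the thiophene ring, C1 carries the fluoromethyl group and C3 keeps its hydrogen, while the formal charges on N7 and O8 are gone.

As drawn, from left to right, this step is a 1,3-dipolar cycloaddition of a nitrone to an alkyne.

At the saddle point the reacting atoms form a ring of five atoms. That saddle point and the minima on both sides were optimised at B3LYP-D3(BJ)/def2-SVP, and every other level named below is a single point on those structures. How high is the barrier, what is the reaction energy, and how far do the two numbers differ from level to level?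

The setting, unless another is named: electronic energy, B3LYP-D3(BJ)/def2-SVP, the gas phase, with a barrier measured from the complex of the two partners. The calculation gives an 18.6 kcal/mol barrier at B3LYP-D3(BJ)/def2-SVP in the gas phase, in electronic energy, above the complex of the two partners and a reaction energy of -35.5 kcal/mol at B3LYP-D3(BJ)/def2-SVP in the gas phase, in electronic energy, between the minima at the two ends of the path.

What do the numbers come to when the basis set is exchanged? One single point yields a 19.6 kcal/mol barrier at B3LYP/6-31G(d)//B3LYP-D3(BJ)/def2-SVP in the gas phase, in electronic energy, above the complex of the two partners, beside a reaction energy of -36.1 kcal/mol at B3LYP/6-31G(d)//B3LYP-D3(BJ)/def2-SVP in the gas phase, in electronic energy, between the minima at the two ends of the path. With B3LYP-D3(BJ)/def2-SVP as the reference, B3LYP/6-31G(d)//B3LYP-D3(BJ)/def2-SVP moves the barrier, counted from the complex of the two partners, by no more than 1.0 kcal/mol, in electronic energy in the gas phase: the two values count as about the same. A second one returns a 21.3 kcal/mol barrier at B3LYP-D3(BJ)/def2-TZVP//B3LYP-D3(BJ)/def2-SVP in the gas phase, in electronic energy, above the complex of the two partners, beside a reaction energy of -30.9 kcal/mol at B3LYP-D3(BJ)/def2-TZVP//B3LYP-D3(BJ)/def2-SVP in the gas phase, in electronic energy, between the minima at the two ends of the path. With B3LYP-D3(BJ)/def2-SVP as the reference, B3LYP-D3(BJ)/def2-TZVP//B3LYP-D3(BJ)/def2-SVP gives a barrier, counted from the complex of the two partners, that is 2.7 kcal/mol higher, in electronic energy in the gas phase.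

Two further levels keep the basis set of the optimisation and use another functional. The step now shows a 16.2 kcal/mol barrier at PBE0-D3(BJ)/def2-SVP//B3LYP-D3(BJ)/def2-SVP in the gas phase, in electronic energy, above the complex of the two partners, beside a reaction energy of -43.9 kcal/mol at PBE0-D3(BJ)/def2-SVP//B3LYP-D3(BJ)/def2-SVP in the gas phase, in electronic energy, between the minima at the two ends of the path. With B3LYP-D3(BJ)/def2-SVP as the reference, PBE0-D3(BJ)/def2-SVP//B3LYP-D3(BJ)/def2-SVP gives a barrier, counted from the complex of the two partners, that is 2.4 kcal/mol lower, in electronic energy in the gas phase. The other of the two assigns the step a 19.7 kcal/mol barrier at ωB97X-D/def2-SVP//B3LYP-D3(BJ)/def2-SVP in the gas phase, in electronic energy, above the complex of the two partners, beside a reaction energy of -43.4 kcal/mol at ωB97X-D/def2-SVP//B3LYP-D3(BJ)/def2-SVP in the gas phase, in electronic energy, between the minima at the two ends of the path. With B3LYP-D3(BJ)/def2-SVP as the reference, ωB97X-D/def2-SVP//B3LYP-D3(BJ)/def2-SVP gives a barrier, counted from the complex of the two partners, that is 1.1 kcal/mol higher, in electronic energy in the gas phase.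

The last level differs from the optimisation in functional and basis set alike. For this step it delivers a 20.6 kcal/mol barrier at M06-2X/6-311+G(d,p)//B3LYP-D3(BJ)/def2-SVP in the gas phase, in electronic energy, above the complex of the two partners, beside a reaction energy of -37.6 kcal/mol at M06-2X/6-311+G(d,p)//B3LYP-D3(BJ)/def2-SVP in the gas phase, in electronic energy, between the minima at the two ends of the path. With B3LYP-D3(BJ)/def2-SVP as the reference, M06-2X/6-311+G(d,p)//B3LYP-D3(BJ)/def2-SVP gives a barrier, counted from the complex of the two partners, that is 2.0 kcal/mol higher, in electronic energy in the gas phase.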